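`CC(=O)/[CH:4]=[CH:6]/[CH2:9][O:8][C:5](C)=[CH2:3]>>CC(=O)[C@H:4]([CH2:3][C:5](C)=[O:8])[CH:6]=[CH2:9]`

`COC/[CH:4]=[CH:6]/[CH2:9][O:8][C:5](C)=[CH2:3]>>COC[C@@H:4]([CH2:3][C:5](C)=[O:8])[CH:6]=[CH2:9]`

The pair shown is made of two reactions of a single class: from left to right as drawn, a Claisen-type [3,3]-sigmatropic rearrangement of an allyl vinyl or allyl aryl ether, sulfide or amine each time.

The acetyl member carries an acetyl group on C4 where the methoxymethyl member carries a methoxymethyl group; this is the single change between the two structures. On the left-hand side of each reaction stands an open-chain ether in which O8 links C5 and C9. C5 bears a methyl group and is double-bonded to the methylene carbon C3. C9 is a methylene carbon bonded to C6, and C6 is double-bonded to C4. On the right-hand side stands an open chain with a carbonyl group at C5-O8 and a vinyl group, C6 and C9, bonded to C4. The bond C3-C4 is new on the right-hand side, and O8-C9 is gone. C5-O8 rises to a double bond, as does C6-C9, while C3-C5 and C6-C4 each drop to a single bond. The changed group stands directly on C4 on both sides, and C4 is an atom whose bonds change. In the acetyl member, the carbonyl carbon of the group is the atom bonded to C4. In the methoxymethyl member, that atom is a methylene carbon, which carries the methoxy oxygen.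

A reaction energy is, for both members, the difference between the reactant and the product, each at its lowest located minimum, left-hand side subtracted from right-hand side; gas phase and electronic energy are common to the four reaction energies; structures are not part of the comparison: reactants and products are those optimised at B3LYP-D3(BJ)/def2-SVP for both levels; a difference of 1.0 kcal/mol or less is too close to call; above that, the lower reaction energy is the more negative or less positive one.

At B3LYP-D3(BJ)/def2-SVP the reaction energy of the acetyl member is -18.4 kcal/mol and that of the methoxymethyl member -20.1 kcal/mol; the difference comes to 1.7 kcal/mol, and the lower value belongs to the methoxymethyl member.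

For the reaction energy at ωB97M-V/def2-TZVP the calculation returns -20.2 kcal/mol for the acetyl member and -20.0 kcal/mol for the methoxymethyl member: a difference of 0.2 kcal/mol, too close to call.

The methoxymethyl member's reaction energy less the acetyl member's equals the energy of an exchange on paper, in which the methoxymethyl member's reaction runs forwards and the acetyl member's backwards.

The shifts from B3LYP-D3(BJ)/def2-SVP to ωB97M-V/def2-TZVP are -1.8 kcal/mol (the acetyl member) and +0.1 kcal/mol (the methoxymethyl member); the difference reads -1.7 kcal/mol at B3LYP-D3(BJ)/def2-SVP and +0.2 kcal/mol at ωB97M-V/def2-TZVP and so changes by 1.9 kcal/mol.

For this class the count runs over 1,459 pairs, which draw on 1,490 reactions: the median sizes are 1.1 kcal/mol for the shift of a reaction energy and 0.7 kcal/mol for the change of a difference; in eight pairs out of ten the change stays at 1.5 kcal/mol or less; for the 1,071 pairs that can be ranked at B3LYP-D3(BJ)/def2-SVP, the ranking at ωB97M-V/def2-TZVP is the same in 929, reversed in 1 and too close to call in 141; that count includes this pair.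

If a further pair from the class is to be judged, no correction is applied: the difference at B3LYP-D3(BJ)/def2-SVP is taken over at ωB97M-V/def2-TZVP, and eight times out of ten that misses by 1.5 kcal/mol or less; of the 1,071 ranked pairs the ranking survives in 929; the 0.7 kcal/mol of a difference compares with 1.1 kcal/mol for a reaction energy on its own: larger, though not double; whether either level is right in itself, these counts do not say.

Carried over unchanged, this pair's difference would be off by 1.9 kcal/mol, outside the 1.5 kcal/mol allowed; and a ranking is possible at B3LYP-D3(BJ)/def2-SVP (the methoxymethyl member lower) but not at ωB97M-V/def2-TZVP.

How often such an estimate holds was counted on some computed cases of the class; for further cases it may hold less often.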